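Let us put the propanoyl member on the board and read off what sits where: `[CH:8]#[N+:9][NH-:4].CCC(=O)/[CH:2]=[CH:3]\C>>CCC(=O)[C@@H:2]1[NH:4][N:9]=[CH:8][C@@H:3]1C`. C8 and N4 are the two end atoms of `[CH:8]#[N+:9][NH-:4]`, with N9 between them. C3 and C2 are the carbons of the double bond in `C/[CH:3]=[CH:2]\C(=O)CC`. C3 carries a methyl group, and C2 carries the propanoyl group, its carbonyl carbon joined straight to C2. Now we make the one change. In `C/[CH:3]=[CH:2]\CC#N` the methyl group on C3 stays, and C2 carries a cyanomethyl group, with a saturated carbon between C2 and the cyano group. The variation therefore sits directly on an atom that gains a bond. Two bonds form, C8-C3 and N4-C2, while C3-C2 drops to a single bond and C8-N9 drops from a triple to a double bond.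

The forecaster reasoned that the ketone carbonyl would be conjugated with the double bond in the propanoyl member. It thought that this conjugation would lower the acceptor orbital of the alkene and narrow the orbital gap to a nucleophilic dipole. The forecaster expected the cyano group to act only weakly through the saturated carbon, and it pictured that alkene as a simple internal olefin. It judged that the cis arrangement would count about equally in both members. The forecaster expected the propanoyl member to have the lower barrier, and it guessed a size for the gap.

The level is ωB97M-V/def2-TZVP//B3LYP-D3(BJ)/def2-SVP in the gas phase, the energies are given in electronic energy and a barrier is counted from the separated molecules, unless something else is named. The blind forecast that the propanoyl member would have the lower barrier holds: the barrier in electronic energy above the separated molecules at ωB97M-V/def2-TZVP//B3LYP-D3(BJ)/def2-SVP in the gas phase for the cyanomethyl member, 7.2 kcal/mol, is higher than that for the propanoyl member, 5.5 kcal/mol. As to the size, the blind forecast of 5.0 kcal/mol for the gap by which the propanoyl member would lie below the other, both barriers taken in electronic energy above the separated molecules at ωB97M-V/def2-TZVP//B3LYP-D3(BJ)/def2-SVP in the gas phase, came out 3.3 kcal/mol too large. Side by side, the barrier in electronic energy above the separated molecules at ωB97M-V/def2-TZVP//B3LYP-D3(BJ)/def2-SVP in the gas phase of the propanoyl member lies 1.7 kcal/mol below that of the cyanomethyl member.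

Now we turn to the two transition states, and we need one convention on the board: the bond orders are of Wiberg's kind, in the IAO basis and the charges are IAO charges, at B3LYP-D3(BJ)/def2-SVP. The transition state is early in both members.

We start at C2, where the group sits. Its new partner is N4, and N4-C2 at the transition state of the cyanomethyl member, 2.47 Å, is shorter than that bond at the transition state of the propanoyl member, 2.56 Å. The other forming bond is C8-C3, and the end atoms of the dipole are C8 and N4: the two members are about the same in the C8-C3 distance, the charge on C8 and the charge on N4, all at the transition state.

What charge sits on the two carbons of the double bond? The charge on C2 at the transition state of the cyanomethyl member, -0.15 e, is more positive than that at the transition state of the propanoyl member, -0.22 e. On the neighbouring atom, the charge on C3 at the transition state of the cyanomethyl member, -0.13 e, is more negative than that at the transition state of the propanoyl member, -0.08 e.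

And where does the step end? Each member ends as a ring of five atoms, `CCC(=O)[C@@H]1NN=C[C@@H]1C` for the propanoyl member and `C[C@@H]1C=NN[C@@H]1CC#N` for the cyanomethyl member. In the calculation, the reaction energy in electronic energy between the separate, relaxed molecules of the two sides at ωB97M-V/def2-TZVP//B3LYP-D3(BJ)/def2-SVP in the gas phase for the propanoyl member, -65.8 kcal/mol, is higher than that for the cyanomethyl member, -69.1 kcal/mol.

Does the N4-C2 distance at the transition state go along with the barrier here?

In this pair the lower barrier in electronic energy above the separated molecules at ωB97M-V/def2-TZVP//B3LYP-D3(BJ)/def2-SVP in the gas phase goes with the longer N4-C2 distance at the transition state.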